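`Cl[C:1]1=[CH:6][CH:5]=[CH:9]CC1.CC[C:7]#[C:4]C(C)=O`

How high is the barrier of this step, when one saddle point can be quoted as several different numbers?

Let us take it slowly, and start with the groups on the reacting atoms. In the six-membered ring of the diene, C1 carries the chlorine, while C6, C5 and C9 each carry one hydrogen. C1 and C9 are the two ends of the diene, and two methylene carbons link them on the other side of the ring. In the alkyne, C7 carries an ethyl group and C4 carries an acetyl group.

The whole step is drawn as `Cl[C:1]1=[CH:6][CH:5]=[CH:9]CC1.CC[C:7]#[C:4]C(C)=O>>CC[C:7]1=[C:4](C(C)=O)[C@H:9]2CC[C@:1]1(Cl)[CH:6]=[CH:5]2`. Two bonds form, C1-C7 and C9-C4. C1-C6 drops to a single bond, C5-C9 drops to a single bond, and C6-C5 rises to a double bond. C7-C4 is drawn triple on the left and double on the right. At the transition state the reacting atoms form a ring of six atoms.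

The step drawn here, read from left to right, is a Diels-Alder reaction with an alkyne as the dienophile.

Turning an acyl group about its bond to the alkyne carbon can give more than one saddle point, and only one of them is given here, so its barrier is not shown to be the lowest; in a check of twelve reactions of ester and ketone alkynes (b3lyp-d3bj with def2-svp, three starts each, one group turned) two or three were found, the next about as high as the lowest on ten.

What would one expect from these structures alone? Here is what a forecaster expected with no numbers at hand. The forecaster reasoned that the six-membered ring locked the diene in its reacting shape at no cost. The forecaster expected the ketone on C4 to lower the empty orbital of the alkyne. The forecaster thought the ethyl group on C7 would work against the addition. It thought that two substituted alkyne carbons would call for some twisting. From these points the forecaster inferred a figure for the barrier. The forecaster reasoned that two new sigma bonds replacing two pi bonds would make the step run downhill. It expected the bicyclic cage and the supposedly lost conjugation of the ketone (a mistake, since the ketone stays conjugated with the C7-C4 double bond) to offset that only in part. From this the forecaster inferred a figure for the reaction energy.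

Now we need a convention for the numbers: energies are given in electronic energy at ωB97M-V/def2-TZVP//B3LYP-D3(BJ)/def2-SVP in the gas phase and a barrier is counted from the separated molecules, unless something else is named. For this saddle point the calculation arrives at a 19.5 kcal/mol barrier at ωB97M-V/def2-TZVP//B3LYP-D3(BJ)/def2-SVP in the gas phase, in electronic energy, above the separated molecules.

The blind forecast of 21.0 kcal/mol for the barrier in electronic energy above the separated molecules at ωB97M-V/def2-TZVP//B3LYP-D3(BJ)/def2-SVP in the gas phase turned out 1.5 kcal/mol too high, which counts as a hit.

Here is the heart of your question, since the same structures can be taken through other levels. Level after level on the same structures (the saddle point and the minima on both sides, from B3LYP-D3(BJ)/def2-SVP), the barrier in electronic energy above the separated molecules in the gas phase reads 12.4 kcal/mol at B3LYP-D3(BJ)/def2-SVP, 16.9 kcal/mol at B3LYP-D3(BJ)/def2-TZVP, 17.3 kcal/mol at M06-2X/6-311+G(d,p), 19.7 kcal/mol at M06-2X/def2-TZVP and 19.5 kcal/mol at ωB97M-V/def2-TZVP.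

The same figures can also be read as shifts, one level at a time. With B3LYP-D3(BJ)/def2-SVP as the reference, B3LYP-D3(BJ)/def2-TZVP//B3LYP-D3(BJ)/def2-SVP gives a barrier, counted from the separated molecules, that is 4.5 kcal/mol higher, in electronic energy in the gas phase. Likewise, with B3LYP-D3(BJ)/def2-SVP as the reference, M06-2X/6-311+G(d,p)//B3LYP-D3(BJ)/def2-SVP gives a barrier, counted from the separated molecules, that is 4.9 kcal/mol higher, in electronic energy in the gas phase. Finally, with B3LYP-D3(BJ)/def2-SVP as the reference, M06-2X/def2-TZVP//B3LYP-D3(BJ)/def2-SVP gives a barrier, counted from the separated molecules, that is 7.3 kcal/mol higher, in electronic energy in the gas phase.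

That leaves the place where the step leads. The path ends with a -39.9 kcal/mol reaction energy at ωB97M-V/def2-TZVP//B3LYP-D3(BJ)/def2-SVP in the gas phase, in electronic energy, between the minima at the two ends of the path. The same path carries a -36.6 kcal/mol reaction energy at B3LYP-D3(BJ)/def2-SVP in the gas phase, in electronic energy, between the minima at the two ends of the path. The calculation adds a -50.9 kcal/mol reaction energy at ωB97M-V/def2-TZVP//B3LYP-D3(BJ)/def2-SVP in the gas phase, in electronic energy, between the separate, relaxed molecules of the two sides.

The blind forecast of -45.0 kcal/mol for the reaction energy in electronic energy between the separate, relaxed molecules of the two sides at ωB97M-V/def2-TZVP//B3LYP-D3(BJ)/def2-SVP in the gas phase turned out 5.9 kcal/mol too high.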